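The fluoro member: `C[C:8]1=[C:5](F)[CH2:3][N:6]=[N:4][CH2:9]1>>C[C:8]([C:5](F)=[CH2:3])=[CH2:9].[N:6]#[N:4]`. The tert-butyl member: `CC(C)(C)[C:5]1=[C:8](C)[CH2:9][N:4]=[N:6][CH2:3]1>>CC(C)(C)[C:5]([C:8](C)=[CH2:9])=[CH2:3].[N:6]#[N:4]`.

The two reactions drawn here belong to one class: read from left to right, each is a retro-Diels-Alder loss of dinitrogen from a 3,6-dihydropyridazine to a diene.

The single change between the two structures is the group on C5: a fluorine atom in the fluoro member, a tert-butyl group in the tert-butyl member, joined there through its central carbon. Everything else is common to both. Each reactant is a six-membered ring with two neighbouring nitrogen atoms and one carbon-carbon double bond. Going round the ring, the methylene carbon C3 is bonded to N6, N6 is double-bonded to N4, N4 is bonded to the methylene carbon C9, C9 is bonded to C8, C8 is double-bonded to C5, and C5 closes the ring to C3. C8 carries a methyl group. In each reaction, C3-N6 and C9-N4 break. No new bond forms between separate atoms. C3-C5 rises to a double bond, C8-C9 rises to a double bond, N4-N6 rises to a triple bond, and C5-C8 drops to a single bond. C5 keeps its three bonded neighbours and is itself no end of a breaking bond; it stands next to C3, which parts from N6. The products are dinitrogen, from N4 and N6, and an open-chain diene with C3 and C9 as its methylene ends, the changed group still on C5 and the methyl group still on C8.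

The geometries come from the gas phase for both media; a barrier means, for both members, the height above the reactant at its lowest located minimum; the kind of energy and the level stay the same throughout: electronic energy, at B3LYP-D3(BJ)/def2-SVP; at 1.0 kcal/mol or less a gap counts as too close to call.

For the fluoro member the barrier in the gas phase is 10.7 kcal/mol, for the tert-butyl member it is 12.4 kcal/mol: the two lie 1.7 kcal/mol apart, and the fluoro member has the lower barrier.

In a conductor-like polarizable continuum model of toluene the calculation gives 11.7 kcal/mol for the fluoro member and 13.6 kcal/mol for the tert-butyl member: the two lie 1.9 kcal/mol apart, and the fluoro member has the lower barrier.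

The fluoro member's barrier moves by +1.0 kcal/mol from the gas phase to the conductor-like model of toluene, the tert-butyl member's by +1.2 kcal/mol; with its sign, as the tert-butyl member's barrier less the fluoro member's, the gap reads +1.7 kcal/mol and then +1.9 kcal/mol: a move of 0.2 kcal/mol.

Across 315 counted pairs of 253 reactions in this class, the sizes of the moves have these medians: 1.1 kcal/mol for a barrier, 0.2 kcal/mol for a gap; for eight of ten gaps the move is 0.4 kcal/mol or less; 144 of the pairs have a gap that is called in the gas phase: in the conductor-like model of toluene the order is kept in 127 of these, turned round in none and too close to call in 17; this pair is among those counted.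

With a further pair of the class in view, carry the gap over from the gas phase to the conductor-like model of toluene unchanged and allow 0.4 kcal/mol, which covers eight cases of ten; a single barrier is another matter: its median move, 1.1 kcal/mol, is at least twice the gap's, 0.2 kcal/mol; how true the continuum model is lies outside these numbers.

This pair's gap moves by 0.2 kcal/mol, within the 0.4 kcal/mol that eight of ten keep; the order of the two holds, with the fluoro member the lower in the gas phase as in the conductor-like model of toluene.

How often such an estimate holds was counted on some computed cases of the class; for further cases it may hold less often.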